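Two groups flank the reacting atoms in `Fc1ccccc1[C:8]#[N+:9][O-:6].C1CC1[C:1]#[CH:5]>>Fc1ccccc1-[c:8]1[n:9][o:6][c:1](C2CC2)[cH:5]1`. C8, the carbon of the nitrile oxide, carries an ortho-fluorophenyl ring and is bonded to N9, which bears O6. C1 of the alkyne carries a cyclopropyl ring, and C5 at the other end carries a hydrogen. The step drawn here, read from left to right, is a 1,3-dipolar cycloaddition of a nitrile oxide to an alkyne. C8-C5 and O6-C1 are the two new bonds, and the reacting atoms form a ring of five atoms at the transition state.

For the barrier, the forecaster reasoned that the aryl group on C8 would steady the dipole through conjugation and slightly raise the climb. The ortho fluorine should not change much. The forecaster judged the cyclopropyl group a weak donor, and it expected no strong activation of the alkyne. The forecaster thought the terminal alkyne a moderately good partner. For the whole step, the forecaster reasoned that two pi bonds would become two sigma bonds and that the new ring would add stabilisation. The forecaster thought the aryl conjugation would be similar in dipole and product. Conjugation lost at the cyclopropyl group should be partly regained in the ring.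

For what follows, unless something else is named, an energy here is an electronic energy at ωB97M-V/def2-TZVP on geometries from B3LYP-D3(BJ)/def2-SVP in the gas phase and a barrier is counted from the separated molecules. The calculation gives the step a barrier of 14.8 kcal/mol above the separated molecules, in electronic energy at ωB97M-V/def2-TZVP//B3LYP-D3(BJ)/def2-SVP in the gas phase. The blind forecast of 11.0 kcal/mol for the barrier in electronic energy above the separated molecules at ωB97M-V/def2-TZVP//B3LYP-D3(BJ)/def2-SVP in the gas phase turned out 3.8 kcal/mol too low.

Starting from the bare electronic energy, the other kinds of energy can be placed at the same saddle point in turn. Next comes a barrier of 15.1 kcal/mol above the separated molecules, in electronic energy with zero-point energy at ωB97M-V/def2-TZVP//B3LYP-D3(BJ)/def2-SVP in the gas phase. Thermal terms then give a barrier of 15.0 kcal/mol above the separated molecules, in enthalpy at ωB97M-V/def2-TZVP//B3LYP-D3(BJ)/def2-SVP in the gas phase. The free energy of activation is the difference in Gibbs energy between the saddle point and the starting molecules at a given temperature and standard state, the quantity that governs the rate. The harmonic treatment enters as a barrier of 26.5 kcal/mol above the separated molecules, in free energy (harmonic, 1 atm) at ωB97M-V/def2-TZVP//B3LYP-D3(BJ)/def2-SVP in the gas phase. Treating the low modes after Grimme gives a barrier of 28.0 kcal/mol above the separated molecules, in free energy (low modes after Grimme, 1 atm) at ωB97M-V/def2-TZVP//B3LYP-D3(BJ)/def2-SVP in the gas phase. Moving the harmonic value to the other standard state gives a barrier of 24.7 kcal/mol above the separated molecules, in free energy (harmonic, 1 M) at ωB97M-V/def2-TZVP//B3LYP-D3(BJ)/def2-SVP in the gas phase. The same change for the low-mode value leaves a barrier of 26.1 kcal/mol above the separated molecules, in free energy (low modes after Grimme, 1 M) at ωB97M-V/def2-TZVP//B3LYP-D3(BJ)/def2-SVP in the gas phase.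

The step ends at the ring `Fc1ccccc1-c1cc(C2CC2)on1`. The calculation finds a reaction energy that comes to -79.1 kcal/mol between the minima at the two ends of the path, in electronic energy at ωB97M-V/def2-TZVP//B3LYP-D3(BJ)/def2-SVP in the gas phase. The geometry method itself yields a reaction energy that comes to -73.2 kcal/mol between the minima at the two ends of the path, in electronic energy at B3LYP-D3(BJ)/def2-SVP in the gas phase. The separated molecules show a reaction energy that comes to -86.2 kcal/mol between the separate, relaxed molecules of the two sides, in electronic energy at ωB97M-V/def2-TZVP//B3LYP-D3(BJ)/def2-SVP in the gas phase. The blind forecast of -62.0 kcal/mol for the reaction energy in electronic energy between the separate, relaxed molecules of the two sides at ωB97M-V/def2-TZVP//B3LYP-D3(BJ)/def2-SVP in the gas phase turned out 24.2 kcal/mol too high.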